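`C[Si](C)(C)[C@@:9]1(C)[CH2:6][CH:5]=[N:8]1`

A: Start with the ring as drawn. C9 carries a trimethylsilyl group and a methyl group, and it is bonded to N8 and to C6. C6 is a methylene carbon; C5, next to it, carries one hydrogen and a double bond to N8.

B: So C9 has no hydrogen, and the ring has four atoms. Write out the step.

A: Drawn with labels, it is `C[Si](C)(C)[C@@:9]1(C)[CH2:6][CH:5]=[N:8]1>>C[Si](C)(C)/[C:9](C)=[N:8]/[CH:5]=[CH2:6]`. As drawn, from left to right, this step is a four-electron ring opening of a 1-azetine.

B: Which bonds have to change?

A: C6-C9 breaks. C6-C5 rises to a double bond. N8-C9 rises to a double bond. C5-N8 drops to a single bond. The product is an open chain running C9, N8, C5, C6. For what comes next, by bond order is meant the Wiberg bond order in the IAO basis, by charge the IAO charge, at B3LYP-D3(BJ)/def2-SVP.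

B: Does the breaking bond move alone at the saddle point, or do the other three move with it? Where between reactant and product does that point lie? And which end of the breaking bond takes up charge?

A: Take the distance first. The reactant has a C6-C9 distance of 1.57 Å at the reactant end of the path, and the saddle point has a C6-C9 distance of 2.19 Å at the transition state.

B: And the bond orders there?

A: The transition state carries a C6-C9 bond order of 0.55 and a C6-C5 bond order of 1.33. Beside them stand an N8-C9 bond order of 1.30 and a C5-N8 bond order of 1.61. C6-C9 has covered 46% of the way to its product bond order. As for its place on the path, this is a central transition state. The path runs in one stage.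

B: And the charge?

A: The calculation puts a charge of -0.29 e on C6 at the reactant end of the path beside a charge of -0.38 e on C6 at the transition state. At the other end of the breaking bond it has a charge of -0.11 e on C9 at the reactant end of the path and a charge of -0.06 e on C9 at the transition state.

B: How high is the climb, then?

A: The level is M06-2X/def2-TZVP//B3LYP-D3(BJ)/def2-SVP in the gas phase and the energies are given in electronic energy, unless something else is named; a barrier is counted from the minimum at the reactant end of the path. On that footing the step costs a barrier of 40.9 kcal/mol in electronic energy above the minimum at the reactant end of the path at M06-2X/def2-TZVP//B3LYP-D3(BJ)/def2-SVP in the gas phase.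

B: Does a continuum around the molecule move that figure?

A: Going from the gas phase to a conductor-like polarizable continuum model of toluene at B3LYP-D3(BJ)/def2-SVP, in electronic energy, moves the barrier, counted from the reactant at its lowest located minimum, by 0.2 kcal/mol, which counts as about the same. Likewise, going from the gas phase to a conductor-like polarizable continuum model of acetonitrile at B3LYP-D3(BJ)/def2-SVP, in electronic energy, moves the barrier, counted from the reactant at its lowest located minimum, by 0.5 kcal/mol, which counts as about the same.

B: And where does the step end?

A: It closes with a reaction energy in electronic energy between the minima at the two ends of the path at M06-2X/def2-TZVP//B3LYP-D3(BJ)/def2-SVP in the gas phase that comes to -3.4 kcal/mol.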